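How high is the barrier of this step, and how far does the number differ from one level of theory to another?

Start with the ring: at the saddle point of `C=[CH:4][C@@H:8](O)[CH:7]=O>>C=[C:4]=[CH:8]O.O=[CH2:7]`, the reacting atoms C4, H4, C7 and C8 form a ring of four atoms. Now read the reactant, `C=[CH:4][C@@H:8](O)[CH:7]=O`, around those atoms. C8 carries the hydroxyl group and is bonded to two other carbons: C4, the inner carbon of the vinyl group, and C7, the carbonyl carbon. H4 is bonded to C4. In the products, the former H4 is bonded to C7, and C7 has parted from C8. The C7-H4 bond forms, the C4-H4 bond breaks and the C8-C7 bond breaks. C8-C4 rises to a double bond. Two molecules come out of this: `C=[C:4]=[CH:8]O`, which keeps C4, C8 and the hydroxyl group, and `[CH2:7]=O`, which holds C7 and H4.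

The saddle point and the minima on both sides were optimised at B3LYP-D3(BJ)/def2-SVP, and every other level here is a single point on those geometries. How high is the saddle point above the reactant, what is the energy of the whole step, and what do the other levels give for each?

Unless something else is named, an energy here is an electronic energy at B3LYP-D3(BJ)/def2-SVP in the gas phase, and a barrier is counted from the minimum at the reactant end of the path. For this step the calculation finds a barrier of 84.0 kcal/mol in electronic energy above the minimum at the reactant end of the path at B3LYP-D3(BJ)/def2-SVP in the gas phase. Across the whole step there is a 35.9 kcal/mol reaction energy in electronic energy between the minima at the two ends of the path at B3LYP-D3(BJ)/def2-SVP in the gas phase.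

Next comes B3LYP/def2-SVP, with the same basis set. The step now has a barrier of 84.0 kcal/mol in electronic energy above the minimum at the reactant end of the path at B3LYP/def2-SVP//B3LYP-D3(BJ)/def2-SVP in the gas phase. Its two ends are separated by a 35.3 kcal/mol reaction energy in electronic energy between the minima at the two ends of the path at B3LYP/def2-SVP//B3LYP-D3(BJ)/def2-SVP in the gas phase. Going from B3LYP-D3(BJ)/def2-SVP to B3LYP/def2-SVP//B3LYP-D3(BJ)/def2-SVP, in electronic energy in the gas phase, moves the barrier, counted from the minimum at the reactant end of the path, by 0.0 kcal/mol, which counts as about the same.

The last level has another functional and another basis set. Here the saddle point stands at a barrier of 92.0 kcal/mol in electronic energy above the minimum at the reactant end of the path at ωB97M-V/def2-TZVP//B3LYP-D3(BJ)/def2-SVP in the gas phase. For the whole step the figure is a 37.8 kcal/mol reaction energy in electronic energy between the minima at the two ends of the path at ωB97M-V/def2-TZVP//B3LYP-D3(BJ)/def2-SVP in the gas phase. Going from B3LYP-D3(BJ)/def2-SVP to ωB97M-V/def2-TZVP//B3LYP-D3(BJ)/def2-SVP, in electronic energy in the gas phase, raises the barrier, counted from the minimum at the reactant end of the path, by 8.0 kcal/mol.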